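`F[C:5]F.c1cc([C:9]2=[CH:1]CCC2)co1`

Two bonds have to be made here, C5-C1 and C5-C9, and both run from the same atom, C5. In the drawing, C1-C9 drops to a single bond. The reaction as drawn is `F[C:5]F.c1cc([C:9]2=[CH:1]CCC2)co1>>F[C:5]1(F)[C@H:1]2CCC[C@@:9]12c1ccoc1`. The step drawn here, read from left to right, is an addition of a singlet carbene to an alkene (cyclopropanation).

Start with what each partner brings to the flask. The carbene `F[C:5]F` is a single carbon, C5, carrying two fluorine atoms and having no other neighbour. The alkene `[CH:1]1=[C:9](c2ccoc2)CCC1` is a cyclopentene ring with a furan ring on it. C1 is the alkene carbon with a hydrogen, and C9 is the alkene carbon that carries the furan ring. The three remaining atoms of the cyclopentene ring are methylene groups, and they take no part in the drawn change. The furan ring also stays as drawn on both sides of the arrow. The product carries a three-membered ring, with both fluorines on one corner, fused onto the five-membered carbon ring. C9 keeps the furan ring and C1 keeps its hydrogen.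

The two ends of the double bond carry different groups. What a working chemist wants from this drawing is how high the climb is, where its top sits and how the two new bonds divide the work. Those answers come from following the atoms along the computed path.

First, the ground rules for the numbers. Unless something else is named, an energy here is an electronic energy at B3LYP-D3(BJ)/def2-SVP in the gas phase and a barrier is counted from the complex of the two partners. Also, the charges are IAO charges and the bond orders are of Wiberg's kind, in the IAO basis. Look at the two distances from C5, to C1 and to C9: 2% into the stretch of the path in which the bonds change, the electronic energy at B3LYP-D3(BJ)/def2-SVP in the gas phase stands at 0.5 kcal/mol above the complex of the two partners; C5-C1 is 2.47 Å long (bond order 0.15), C5-C9 is 2.85 Å long (0.09).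

Where does the transition state lie? The transition state lies at 27% of the stretch of the path in which the bonds change. For the height of that saddle point, the calculation finds a barrier that comes to 1.6 kcal/mol above the complex of the two partners, in electronic energy at B3LYP-D3(BJ)/def2-SVP in the gas phase. Beside it stands a barrier that comes to 6.1 kcal/mol above the complex of the two partners, in electronic energy at ωB97M-V/def2-TZVP//B3LYP-D3(BJ)/def2-SVP in the gas phase.

Is that an early or a late transition state? Early or late is judged here by the bond orders: on average the two forming bonds have come 28% of their way at the transition state (early under 40%, late over 60%), which makes it early; the place on the way, in per cent of the stretch, is a second measure.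

Do C5-C1 and C5-C9 form together, or one after the other? Along the path C5-C9 lags behind C5-C1. Taken bond by bond, C5-C1 reaches half of its change at 34% of the stretch of the path in which the bonds change, and C5-C9 reaches half of its change at 62% of that stretch. The path runs in two stages through a single transition state, with no minimum between them.

Now read C5-C1 and C5-C9 again: 100% into the stretch of the path in which the bonds change, the electronic energy at B3LYP-D3(BJ)/def2-SVP in the gas phase stands at 33.6 kcal/mol below the complex of the two partners; C5-C1 is 1.47 Å long (bond order 0.98), C5-C9 is 1.67 Å long (0.82).

The path goes on beyond the point at 100% of that stretch: the energy there is still 12.5 kcal/mol above the minimum at the product end of the path. The step has a reaction energy of -46.1 kcal/mol between the minima at the two ends of the path, in electronic energy at B3LYP-D3(BJ)/def2-SVP in the gas phase.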